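`C[Si](C)(C)C[CH2:4][C:1][O:7]C`

H4-C1 is the bond to make and H4-C4 is the bond to break in `C[Si](C)(C)C[CH2:4][C:1][O:7]C>>C[Si](C)(C)C/[CH:4]=[CH:1]/[O:7]C`. The step drawn here, read from left to right, is a 1,2-shift of hydrogen in a singlet carbene.

Start with the left-hand structure, `C[O:7][C:1][CH2:4]C[Si](C)(C)C`. Its carbene carbon is C1, which has two neighbours and carries no hydrogen: O7 on one side and C4 on the other. O7 carries a methyl group, giving C1 a methoxy group. C4 is a methylene carbon: it bears H4, one unnamed hydrogen and a second methylene carbon, which has no label. That second methylene carbon is joined to silicon, and the silicon carries three methyl groups. C4 therefore bears a trimethylsilylmethyl group, with the silicon two bonds away from C4. No bond to silicon is made or broken, and the methyl group on O7 stays as it is.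

The atom that changes place is H4, which passes between two neighbouring carbons. H4-C4 breaks and H4-C1 forms. The two structures are isomers, both are neutral, and neither holds a ring.

The product, `C[O:7]/[CH:1]=[CH:4]/C[Si](C)(C)C`, is an enol ether in which C4-C1 rises to a double bond. C1 now bears the former H4 and the methoxy group, and C4 bears its remaining hydrogen and the trimethylsilylmethyl group. The methoxy group and the trimethylsilylmethyl group are drawn trans across that double bond.

Gas phase, electronic energies, barriers from the reactant at its lowest located minimum; the geometries come from B3LYP-D3(BJ)/def2-SVP. Between B3LYP-D3(BJ)/def2-SVP and B3LYP-D3(BJ)/def2-TZVP this step's barrier moves by +1.1 kcal/mol: from 19.6 kcal/mol to 20.7 kcal/mol. Over 117 steps of the class, computed alike, that change has a median of +1.0 kcal/mol; its middle eight tenths run from +0.3 kcal/mol to +1.8 kcal/mol: this step lies inside that span. Add the class's median to a barrier at B3LYP-D3(BJ)/def2-SVP: in eight of ten or more of these steps the sum lay within 0.8 kcal/mol of the barrier at B3LYP-D3(BJ)/def2-TZVP; on a next step of the class allow for as much. For this step too the sum came within the allowance: 20.6 kcal/mol, 0.1 kcal/mol from its barrier at B3LYP-D3(BJ)/def2-TZVP; taken as it is, the barrier at B3LYP-D3(BJ)/def2-SVP misses that at B3LYP-D3(BJ)/def2-TZVP by 1.1 kcal/mol; this step is one of the 117 steps counted.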